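How high is the barrier that this small ring has to cross on its way to two fragments? The step is drawn as `CC(C)(C)C[C@:7]1(F)[N:3]=[N:6]1>>CC(C)(C)C[C:7]F.[N:3]#[N:6]`.

The step drawn here, read from left to right, is a loss of dinitrogen from a diazirine to a carbene.

The reactant holds a three-membered ring of one carbon and two nitrogen atoms, with a double bond drawn between the nitrogens. The ring carbon, C7, carries a fluorine atom and a methylene group, and that methylene group bears a tert-butyl group. Neither substituent is touched in the drawing, and C7 ends up bonded to these two alone.

Two bonds break, C7-N3 and C7-N6, and no new bond forms between separate atoms. N3-N6, drawn double in the ring, stands as a triple bond in the product. What does the ring look like at the start? The optimised minimum has C7-N3 measuring 1.44 Å at the reactant end of the path and C7-N6 measuring 1.44 Å.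

Does the ring come apart in one stage, or does an intermediate stand on the way? In the calculation, the path runs in one stage.

What, then, does the saddle point look like? It shows 2.03 Å for C7-N3 and 1.74 Å for C7-N6 at the transition state, and it has a single imaginary frequency of 504i cm-1. How is that motion shared out between the two bonds? Of the stretching of the two breaking bonds in the imaginary mode, C7-N3 makes up 57%.

Bond orders give a second view of the same structure, and the bond orders are of Wiberg's kind, in the IAO basis and the charges are IAO charges, at B3LYP-D3(BJ)/def2-SVP. The saddle point carries a C7-N3 bond order of 0.54 at the transition state and a C7-N6 bond order of 0.66, beside an N3-N6 bond order of 2.37. How far has each breaking bond come? C7-N3 stands at 45% of its change in bond order, and C7-N6 stands at 32% of its change in bond order. Where does this place the saddle point between the two ends of the path? Here, the transition state is early.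

That leaves the energy of the step, and energies are given in electronic energy at ωB97M-V/def2-TZVP//B3LYP-D3(BJ)/def2-SVP in the gas phase, unless something else is named, and a barrier is counted from the minimum at the reactant end of the path. For the climb to this saddle point, the calculation gives a barrier above the minimum at the reactant end of the path, in electronic energy at ωB97M-V/def2-TZVP//B3LYP-D3(BJ)/def2-SVP in the gas phase that comes to 36.8 kcal/mol. Where does the step end once the two fragments are apart? The path closes with a 5.9 kcal/mol reaction energy between the minima at the two ends of the path, in electronic energy at ωB97M-V/def2-TZVP//B3LYP-D3(BJ)/def2-SVP in the gas phase.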